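Which bonds change, and between which labelled atoms, when the ring of `Clc1cccc([C@@H]2C=CCN=N2)c1` gives up its two nitrogen atoms? In the reaction as drawn, `Clc1cccc([C@@H:7]2[CH:1]=[CH:2][CH2:4][N:9]=[N:8]2)c1>>Clc1cccc(/[CH:7]=[CH:1]\[CH:2]=[CH2:4])c1.[N:9]#[N:8]`, a meta-chlorophenyl group stands on C7, the ring carbon bonded to N8, and C4, the ring carbon bonded to N9, is a methylene group.

As drawn, from left to right, this step is a retro-Diels-Alder loss of dinitrogen from a 3,6-dihydropyridazine to a diene.

The reactant is a six-membered ring of four carbon atoms and two nitrogen atoms, and the ring runs C7, C1, C2, C4, N9, N8 and back to C7. One double bond joins N9 and N8, and another joins C1 and C2. Each of the two nitrogen atoms therefore has one ring carbon as its neighbour, and each of those carbons is also bonded to one alkene carbon: C7 to C1 and C4 to C2. C7 bears the aryl group and one hydrogen and is a stereocentre. C4 bears two hydrogens, and C1 and C2 bear one hydrogen each. The chlorine stands on the benzene ring, meta to the ring carbon that bears C7, and the benzene ring holds none of the bonds that change.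

Two bonds break: C7-N8 and C4-N9. With both of them gone, N9 and N8 are a molecule of their own, `[N:9]#[N:8]`, and N9-N8 rises to a triple bond. C7-C1 rises to a double bond, C2-C4 rises to a double bond, and C1-C2 drops to a single bond. The chain C7, C1, C2, C4 is the one that stood in the ring, and each of its carbons bears the same hydrogens as drawn. In the diene `[CH2:4]=[CH:2]/[CH:1]=[CH:7]\c1cccc(Cl)c1`, C7 bears the aryl group, cis to C2 across C7-C1, and C4 is a methylene end.

B3LYP-D3(BJ)/def2-SVP, gas phase, for energies, geometries and harmonic frequencies alike; in this class one molecule passes through the saddle point, and both barriers count from the reactant at its lowest located minimum. Vibrations keep half a quantum each even at absolute zero: the zero-point energy; its change on the way to the saddle point goes into the barrier. The barrier goes from 8.6 kcal/mol in electronic energy to 6.9 kcal/mol with zero-point energy: by -1.7 kcal/mol. In the 337 reactions counted for this class the median correction is -1.8 kcal/mol, four in five from -2.0 kcal/mol to -1.6 kcal/mol. Taking 1.8 kcal/mol off the electronic barrier of each of these reactions gave the one with zero-point energy to within 0.2 kcal/mol in at least four cases in five: the margin to keep. Here: 6.8 kcal/mol with the median correction, 6.9 kcal/mol by the calculation: 0.1 kcal/mol apart, inside the margin.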